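Which bonds change in `COC(=O)[C@H:2]([CH3:9])[N+:3](C)(C)[O-:7]>>COC(=O)[CH:2]=[CH2:9].C[N:3](C)[OH:7]`, and what does the barrier of this step come to?

H9-O7 has to form, while H9-C9 and C2-N3 have to break. The step drawn here, read from left to right, is a Cope elimination.

The reactant `COC(=O)[C@H:2]([CH3:9])[N+:3](C)(C)[O-:7]` is one molecule with two formal charges: N3 is positive and bears two methyl groups, O7 and C2, and O7 is negative and bonded to N3 alone. C2 is a stereocentre that carries one hydrogen, the methyl ester group, C9 and N3. C9 is a methyl carbon, and H9 is one of its three hydrogens. O7 takes H9 from C9 within the same molecule, N3 leaves C2, and C9-C2 rises to a double bond. In the transition state of this step, the ester carbonyl group is s-trans to the forming C9-C2 double bond. One product, `[CH2:9]=[CH:2]C(=O)OC`, is methyl acrylate, with one hydrogen on C2 and two on C9. The other, `C[N:3](C)[OH:7]`, is a neutral hydroxylamine in which O7 bears the former H9.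

Electronic energies in the gas phase, barriers from the reactant at its lowest located minimum; both levels on geometries from B3LYP-D3(BJ)/def2-SVP. At B3LYP-D3(BJ)/def2-SVP this step's barrier is 12.8 kcal/mol, at B3LYP-D3(BJ)/def2-TZVP 16.3 kcal/mol: a move by +3.5 kcal/mol. The class's own record, 58 steps computed alike: a median move of +2.9 kcal/mol, eight of ten from +1.7 kcal/mol to +3.7 kcal/mol: this step lies inside that span. Add the class's median to a barrier at B3LYP-D3(BJ)/def2-SVP: in eight of ten or more of these steps the sum lay within 1.2 kcal/mol of the barrier at B3LYP-D3(BJ)/def2-TZVP; on a next step of the class allow for as much. Left as it stands, this step's 12.8 kcal/mol at B3LYP-D3(BJ)/def2-SVP lies 3.5 kcal/mol from its barrier at B3LYP-D3(BJ)/def2-TZVP; with the median added the sum reads 15.7 kcal/mol and misses by 0.6 kcal/mol: within the allowance. This step belongs to the 58 steps counted. With the geometries unchanged, a better level, ωB97M-V/def2-TZVP, gives this step a barrier of 24.7 kcal/mol.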